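`Cl[C:1]([CH:9]=[C:8]=[O:4])=[O:3].CCO[C:2]#[CH:10]>>CCO[c:2]1[o:3][c:1](Cl)[cH:9][c:8](=[O:4])[cH:10]1`

`Cl[C:1]([CH:9]=[C:8]=[O:4])=[O:3].C[Si](C)(C)[C:2]#[CH:10]>>C[Si](C)(C)[c:2]1[o:3][c:1](Cl)[cH:9][c:8](=[O:4])[cH:10]1`

Read from left to right, both reactions drawn here are of one class: each is a [4+2] cycloaddition of an alpha-oxoketene with an alkyne to a 4H-pyran-4-one.

Same in both reactions: the alpha-oxoketene. Its ketene unit runs from C9 through C8 to O4, and C9 also bears an acid chloride carbonyl, with C1 double-bonded to O3 and carrying the chlorine. Also the same: a terminal alkyne, with C10 bearing hydrogen and C2 bearing the substituent. Two bonds form in both the ethoxy member and the trimethylsilyl member: O3-C2 and C8-C10. No bond breaks as drawn. O3-C1 drops to a single bond, C9-C8 drops to a single bond, C1-C9 rises to a double bond, and the triple bond C2-C10 ends as a double bond.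

The one changed group is the substituent on C2. The ethoxy member has an ethoxy group there, attached through its oxygen; the trimethylsilyl member has a trimethylsilyl group, attached through its silicon. C2 gains a bond in the reaction, so the group sits directly on a reacting atom.

Each product has a six-membered ring with one ring oxygen. That oxygen is O3, flanked by C1 with its chlorine and C2 with the varied group, and O4 is the ketone oxygen on C8.

Every barrier below is an electronic energy in the gas phase; for either member a barrier is the height above the separated molecules; two barriers that lie 1.0 kcal/mol or less apart count as too close to call; one set of geometries, from B3LYP-D3(BJ)/def2-SVP, serves both levels.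

For the ethoxy member the barrier at M06-2X/def2-TZVP is 6.9 kcal/mol, for the trimethylsilyl member it is 20.9 kcal/mol, a gap of 14.0 kcal/mol with the ethoxy member as the lower.

The ethoxy member's barrier stands at 6.8 kcal/mol and the trimethylsilyl member's at 20.4 kcal/mol at ωB97M-V/def2-TZVP, a gap of 13.6 kcal/mol with the ethoxy member as the lower.

Between M06-2X/def2-TZVP and ωB97M-V/def2-TZVP the two barriers move by -0.1 kcal/mol (the ethoxy member) and -0.5 kcal/mol (the trimethylsilyl member); the trimethylsilyl member's barrier less the ethoxy member's makes a gap of +14.0 kcal/mol before the change and of +13.6 kcal/mol after, a move of 0.4 kcal/mol.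

Across 333 counted pairs of 229 reactions in this class, 0.9 kcal/mol is the median size of a barrier's move and 0.3 kcal/mol that of a gap's; eight of ten gaps move by 0.5 kcal/mol or less; among the 231 pairs with a called gap at M06-2X/def2-TZVP the order is the same at ωB97M-V/def2-TZVP for 212, the other way round for none and too close to call for 19; this pair is among those counted.

When a further pair of the class is taken up, the estimate of the gap at ωB97M-V/def2-TZVP is the gap at M06-2X/def2-TZVP, to within 0.5 kcal/mol in eight cases of ten; against a gap's 0.3 kcal/mol, a barrier's own median move is 0.9 kcal/mol: twice as much or more; how true either level is lies outside these numbers.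

The gap of this pair moves by 0.4 kcal/mol, which lies within the 0.5 kcal/mol that covers eight cases of ten; the ethoxy member has the lower barrier at M06-2X/def2-TZVP and at ωB97M-V/def2-TZVP alike: the order holds.

How often such an estimate holds was counted on some computed cases of the class; for further cases it may hold less often.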